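Student: If a paper quotes one barrier for this step, how high is that barrier at the other levels of theory?

Tutor: Let us begin with the two molecules as they are drawn. In `C[C:1](=[C:9](C)C)[NH2:2]` the carbon C1 carries a methyl group and the amino nitrogen N2, and N2 holds the hydrogen H2. C1 is joined by a double bond to C9, which bears two methyl groups. In `N[N:8]=[CH2:7]` the methylene carbon C7 is joined by a double bond to N8, and N8 carries an amino group.

Now look at the product, `[H]/[N:2]=[C:1](\C)[C:9](C)(C)[CH2:7][NH:8]N`. C9 is there bonded to C7, and the former H2 sits on N8. Read as bonds, C9-C7 forms, H2-N8 forms, and N2-H2 breaks. Around them the drawn bonds shift: C1-C9 drops to a single bond, C1-N2 rises to a double bond, and C7-N8 drops to a single bond. Count the atoms that take part: C9, C7, N8, H2, N2 and C1. At the saddle point these reacting atoms form a ring of six atoms.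

So much for the structures. What remains open is your question: how high is the saddle point above the two molecules, and how does that number differ from level to level? A convention comes before any energy: what follows is electronic energy at B3LYP-D3(BJ)/def2-SVP in the gas phase wherever nothing else is named, with each barrier counted from the separated molecules. The saddle point and the minima on both sides were optimised at that level, and every other level is a single point on those same structures.

At the geometry's own level the calculation gives a barrier in electronic energy above the separated molecules at B3LYP-D3(BJ)/def2-SVP in the gas phase that comes to 17.7 kcal/mol. What happens with the same basis set and the plain form of that method? Going from B3LYP-D3(BJ)/def2-SVP to B3LYP/def2-SVP//B3LYP-D3(BJ)/def2-SVP, in electronic energy in the gas phase, raises the barrier, counted from the separated molecules, by 7.8 kcal/mol. The value there is a barrier in electronic energy above the separated molecules at B3LYP/def2-SVP//B3LYP-D3(BJ)/def2-SVP in the gas phase that comes to 25.4 kcal/mol.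

Next come the two levels with the other basis set. Going from B3LYP-D3(BJ)/def2-SVP to M06-2X/def2-TZVP//B3LYP-D3(BJ)/def2-SVP, in electronic energy in the gas phase, raises the barrier, counted from the separated molecules, by 5.5 kcal/mol. For this saddle point that means a barrier in electronic energy above the separated molecules at M06-2X/def2-TZVP//B3LYP-D3(BJ)/def2-SVP in the gas phase that comes to 23.1 kcal/mol. Then the last level. Going from B3LYP-D3(BJ)/def2-SVP to ωB97M-V/def2-TZVP//B3LYP-D3(BJ)/def2-SVP, in electronic energy in the gas phase, raises the barrier, counted from the separated molecules, by 6.2 kcal/mol. The computed result there is a barrier in electronic energy above the separated molecules at ωB97M-V/def2-TZVP//B3LYP-D3(BJ)/def2-SVP in the gas phase that comes to 23.8 kcal/mol.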